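`FC(F)(F)[C:5]1=[C:8](C2CCC2)[C:3](=[O:1])[C:6](=[O:4])[O:10]1`

Start with what the drawing tells you. The ring as drawn has five atoms, one of them oxygen. The trifluoromethyl group sits on C5 and the cyclobutyl group on C8, and these two carbons share the ring's double bond. Next to C8 stands the ketone carbon C3, which carries O1. Next to C3 stands the carbonyl carbon C6, which carries O4 and closes the ring through O10.

The reaction as drawn is `FC(F)(F)[C:5]1=[C:8](C2CCC2)[C:3](=[O:1])[C:6](=[O:4])[O:10]1>>[O+:4]#[C-:6].FC(F)(F)[C:5](=[O:10])[C:8](C1CCC1)=[C:3]=[O:1]`. The step drawn here, read from left to right, is a loss of carbon monoxide from a furan-2,3-dione to an alpha-oxoketene.

Two bonds break here, O10-C6 and C6-C3, and no bond forms. C6 leaves with O4 as carbon monoxide, and C6-O4 rises to a triple bond. In what stays behind, O10-C5 and C3-C8 each rise to a double bond, and C8-C5 drops to a single bond.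

The forecaster reasoned that the link between the two carbonyl carbons C3 and C6 would be weak and would break first. Once that link went, C3 should slide into the ketene with O1, and the electrons of the C5-C8 double bond should shift toward C8. The forecaster pictured C6 still hanging on to O10 at that stage. It expected the oxygen lone pairs to hold that fragment together until the last moment. Only then should O10 release carbon monoxide and become the ketone oxygen on C5. All this should happen over one transition state in one continuous descent, with no intermediate. The transition state should sit near the middle of the path. The forecaster also guessed a height for the barrier.

Time to turn to the calculation. Barriers are counted from the minimum at the reactant end of the path; unless something else is named they are given in electronic energy, in the gas phase, at B3LYP-D3(BJ)/def2-SVP. The bond orders are of Wiberg's kind, in the IAO basis. The atom to watch is C6, held by O10 and C3. At 1% of the stretch of the path in which the bonds change the electronic energy at B3LYP-D3(BJ)/def2-SVP in the gas phase is 5.1 kcal/mol above the minimum at the reactant end of the path, with O10-C6 at 1.46 Å (bond order 0.89), C6-C3 at 1.61 Å (0.85).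

Where does the transition state lie? The transition state lies at 48% of the stretch of the path in which the bonds change. The blind forecast that the transition state would be central does not hold: judged by how far the bond changes have come, the transition state is late.

How high is that pass? The calculation gives a barrier in electronic energy above the minimum at the reactant end of the path at B3LYP-D3(BJ)/def2-SVP in the gas phase that comes to 28.6 kcal/mol. Beside it stands a barrier in electronic energy above the minimum at the reactant end of the path at ωB97M-V/def2-TZVP//B3LYP-D3(BJ)/def2-SVP in the gas phase that comes to 28.2 kcal/mol. The blind forecast of 32.0 kcal/mol for the barrier in electronic energy above the minimum at the reactant end of the path at B3LYP-D3(BJ)/def2-SVP in the gas phase was 3.4 kcal/mol too high.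

Do O10-C6 and C6-C3 break together or one after the other? The blind forecast that C6-C3 would change before O10-C6 along the path does not hold: along the path C6-C3 lags behind O10-C6. O10-C6 reaches half of its change at 23% of the stretch of the path in which the bonds change, and C6-C3 reaches half of its change at 44% of that stretch.

Turning to the shape of the path, the blind forecast that the path would run in one stage holds: along the path the bonds change in one stage.

Back to the two bonds at C6. At 98% of the stretch of the path in which the bonds change the electronic energy at B3LYP-D3(BJ)/def2-SVP in the gas phase is 23.9 kcal/mol above the minimum at the reactant end of the path, with O10-C6 at 2.52 Å (bond order 0.06), C6-C3 at 2.66 Å (0.06). The point at 98% of that stretch is not the path's end: its energy stands 6.8 kcal/mol above the minimum at the product end of the path. The step has a reaction energy in electronic energy between the minima at the two ends of the path at B3LYP-D3(BJ)/def2-SVP in the gas phase that comes to 17.1 kcal/mol.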